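Start with what is drawn. The reactant `C=[C:6](/[C:9](O)=[CH:1]\[OH:4])[CH:7](C)C` is a branched dienol. C6 carries three things: a terminal methylene group through a double bond, the isopropyl carbon C7, and the enol carbon C9. C9 bears a hydroxyl group and is doubly bonded to C1. C1 carries O4, and O4 carries H4. Counting H4, O4, C1, C9, C6 and C7 gives six atoms, and these make the ring at the transition state. The products are propane, `C[CH2:7]C`, and the hydroxy allenyl aldehyde `C=[C:6]=[C:9](O)[CH:1]=[O:4]`. To get there, C7-H4 forms, O4-H4 breaks and C7-C6 breaks. In the drawn structures C1-O4 rises to a double bond, C9-C1 drops to a single bond, and C9-C6 rises to a double bond. C6 keeps its methylene double bond, so it ends up as the middle carbon of an allene.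

From the structures alone, the forecaster reasoned that the gains and the costs are mixed. It reasoned that the new aldehyde and the new carbon-hydrogen bond of propane help, while it thought that giving up a carbon-carbon single bond and building cumulated double bonds would cost energy. The forecaster argued that expelling a saturated alkyl group as an alkane should be demanding, because the carbon-carbon bond would have to stretch before hydrogen could be delivered to C7. The forecaster pictured H4 as the mobile partner, since it sits on an electronegative oxygen, and it expected O4-H4 to change before C7-H4. The transition state should lie midway, in the forecaster's view. The path was expected to be one continuous event with no resting place on the way.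

Now the calculation, and two conventions to begin with. On energies, barriers are counted from the minimum at the reactant end of the path; unless something else is named they are given in electronic energy, in the gas phase, at B3LYP-D3(BJ)/def2-SVP. On the electronic bookkeeping, the bond orders are of Wiberg's kind, in the IAO basis and the charges are IAO charges.

The place to look at the start is the gap between H4 and C7, and the bond that ties the isopropyl group to C6: 3% into the stretch of the path in which the bonds change, the electronic energy at B3LYP-D3(BJ)/def2-SVP in the gas phase stands at 26.7 kcal/mol above the minimum at the reactant end of the path; C7-H4 is 2.04 Å long (bond order 0.02), O4-H4 is 0.96 Å long (0.81), C7-C6 is 1.82 Å long (0.89).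

What matters next is the top of the climb. The saddle point stands at a barrier of 74.1 kcal/mol in electronic energy above the minimum at the reactant end of the path at B3LYP-D3(BJ)/def2-SVP in the gas phase. Recomputing the energy on the same geometries yields a barrier of 81.2 kcal/mol in electronic energy above the minimum at the reactant end of the path at ωB97M-V/def2-TZVP//B3LYP-D3(BJ)/def2-SVP in the gas phase. The blind forecast of 40.0 kcal/mol for the barrier in electronic energy above the minimum at the reactant end of the path at B3LYP-D3(BJ)/def2-SVP in the gas phase came out 34.1 kcal/mol too low.

Where on the path does that summit sit? In the calculation, the transition state comes at 64% of the stretch of the path in which the bonds change. As to its position, the blind forecast that the transition state would be central holds: judged by how far the bond changes have come, the transition state is central.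

How do the three bonds share the work? For the isopropyl bond, C7-C6 reaches half of its change at 57% of the stretch of the path in which the bonds change. For the two bonds that H4 takes part in, O4-H4 reaches half of its change at 63% of that stretch, and C7-H4 reaches half of its change at 65% of that stretch. At the summit itself, C7-C6 is further along than C7-H4 at the transition state. On the sequence: the blind forecast that O4-H4 would change before C7-H4 along the path stays open: the calculation does not settle it.

The forecast that the path would run in one stage holds: the path has a single stage.

What remains is to check whether propane has come free of the allene carbon at the product end, and where H4 now sits: 99% into the stretch of the path in which the bonds change, the electronic energy at B3LYP-D3(BJ)/def2-SVP in the gas phase stands at 46.2 kcal/mol above the minimum at the reactant end of the path; C7-H4 is 1.08 Å long (bond order 0.85), O4-H4 is 1.88 Å long (0.03), C7-C6 is 2.61 Å long (0.02).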